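`CO[C:8](=[O:7])[N-:4][N+:6]#[C:2]c1ccc(Br)cc1`

In the reactant, N4 bears a methoxycarbonyl group, whose carbon is C8 and whose carbonyl oxygen is O7, and C2 bears a para-bromophenyl group. The step as drawn is `CO[C:8](=[O:7])[N-:4][N+:6]#[C:2]c1ccc(Br)cc1>>CO[c:8]1[o:7][c:2](-c2ccc(Br)cc2)[n:6][n:4]1`. The step drawn here, read from left to right, is a ring closure of an N-acyl nitrile imine to a 1,3,4-oxadiazole. The ring closes through the carbonyl oxygen of the alkoxycarbonyl group on nitrogen, not through that group's alkoxy oxygen. The reactant has a formal negative charge on N4 and a formal positive charge on N6, and N6 is drawn with a triple bond to C2. C8 is drawn with a double bond to O7 and a single bond to N4. The product is a neutral five-membered ring of one oxygen, two nitrogens and two carbons. In that ring, O7 stands between C2 and C8, and N4 and N6 are bonded to each other. Read against a Kekulé drawing of the product, C2-O7 forms and C8-O7 drops to a single bond. N4-C8 rises to a double bond. C2-N6, triple in the reactant, is a double bond in that drawing. Every barrier is taken from the reactant at its lowest located minimum; the structures are the gas-phase ones throughout, and a solvent model is laid on them in single-point calculations; every barrier here is an electronic energy at B3LYP-D3(BJ)/def2-SVP. This step's barrier is 11.2 kcal/mol in the gas phase and 13.3 kcal/mol in a conductor-like polarizable continuum model of acetonitrile: the change of medium shifts the barrier by +2.1 kcal/mol. Taking the 134 counted steps of the class together, eight of ten shifts lie from +0.6 kcal/mol to +1.9 kcal/mol, around a median of +1.5 kcal/mol; this step is one of the counted; it lies above that span. With a further step of the class in view, the class's rule gives that step's barrier in the conductor-like model of acetonitrile as the one in the gas phase plus 1.5 kcal/mol, the margin being 0.9 kcal/mol, the farthest that the span runs from its median; no error of a continuum model is in that margin, only the spread of the shift; more than half of the median shift is margin here (0.9 kcal/mol of 1.5 kcal/mol): the direction carries to a further step, the size much less so. With this step's own numbers the rule reads 11.2 kcal/mol plus 1.5 kcal/mol, or 12.7 kcal/mol; the calculation in the conductor-like model of acetonitrile gives 13.3 kcal/mol; the gap, 0.6 kcal/mol, lies inside the margin; had nothing been added, 2.1 kcal/mol would lie between the two; the margin goes by the span's longer side, so a step past the end that lies nearer the median may still be inside it.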